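In `CC(=O)OCc1cccc(-[n:3]2[n:8][c:9](C)[o:7][c:2]2=O)c1` the ring atom N3 carries the aryl group, with the ester side chain in the meta position of that ring. C9 carries a methyl group and C2 carries a carbonyl oxygen. N8 lies between N3 and C9, and O7 lies between C9 and C2. The step as drawn is `CC(=O)OCc1cccc(-[n:3]2[n:8][c:9](C)[o:7][c:2]2=O)c1>>CC(=O)OCc1cccc([N-:3][N+:8]#[C:9]C)c1.O=[C:2]=[O:7]`.

As drawn, from left to right, this step is a loss of carbon dioxide from a 1,3,4-oxadiazol-2(3H)-one to a nitrile imine.

Two bonds break, C9-O7 and N3-C2. In `C[C:9]#[N+:8][N-:3]c1cccc(COC(C)=O)c1` N8 and C9 are drawn with a triple bond, N3 carries the negative charge and N8 the positive one. The other fragment, `O=[C:2]=[O:7]`, holds C2 and O7.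

The forecaster reasoned that stretching C9-O7 would let the lone pair of N8 push toward C9. It thought O7 should be stabilized by its carbonyl neighbour C2 as it becomes an oxygen of carbon dioxide. N3-C2 was expected to be the stronger bond, because the lone pair of N3 should be shared with the C2 carbonyl. The forecaster concluded that C9-O7 would change first and that N3-C2 would lag.

The forecaster judged the two fragments far less stable than the closed ring, so the step should be uphill. An uphill step should put the transition state late along the path. The forecaster inferred the height of the barrier from the strong heating that such precursors were thought to need. It pictured a continuous motion with a single transition state and no intermediate, so the path should run in one stage.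

The level is B3LYP-D3(BJ)/def2-SVP in the gas phase and the energies are given in electronic energy, unless something else is named; a barrier is counted from the minimum at the reactant end of the path. By bond order is meant the Wiberg bond order in the IAO basis.

Watch the atoms O7 and N3 on the climb: 50% into the stretch of the path in which the bonds change, the electronic energy at B3LYP-D3(BJ)/def2-SVP in the gas phase stands at 52.9 kcal/mol above the minimum at the reactant end of the path; C9-O7 is 2.25 Å long (bond order 0.20), N3-C2 is 1.70 Å long (0.61).

Where does the transition state lie? The transition state lies at 55% of the stretch of the path in which the bonds change. The blind forecast that the transition state would be late holds: judged by how far the bond changes have come, the transition state is late.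

How high is the transition state? The calculation puts it at a 53.3 kcal/mol barrier in electronic energy above the minimum at the reactant end of the path at B3LYP-D3(BJ)/def2-SVP in the gas phase. Beside that stands a 58.9 kcal/mol barrier in electronic energy above the minimum at the reactant end of the path at ωB97M-V/def2-TZVP//B3LYP-D3(BJ)/def2-SVP in the gas phase. As for the height, the blind forecast of 35.0 kcal/mol for the barrier in electronic energy above the minimum at the reactant end of the path at B3LYP-D3(BJ)/def2-SVP in the gas phase was 18.3 kcal/mol too low.

Do C9-O7 and N3-C2 change together or one after the other? The blind forecast that C9-O7 would change before N3-C2 along the path holds: along the path N3-C2 lags behind C9-O7. C9-O7 reaches half of its change at 30% of the stretch of the path in which the bonds change, and N3-C2 reaches half of its change at 53% of that stretch.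

How many stages does the path have? The blind forecast that the path would run in one stage holds: the path has a single stage.

Back to O7 and N3: 97% into the stretch of the path in which the bonds change, the electronic energy at B3LYP-D3(BJ)/def2-SVP in the gas phase stands at 45.6 kcal/mol above the minimum at the reactant end of the path; C9-O7 is 2.74 Å long (bond order 0.01), N3-C2 is 2.24 Å long (0.14).

At 97% of that stretch the path is not yet at its end: the energy there lies 7.7 kcal/mol above the minimum at the product end of the path.

The calculation gives a reaction energy of 37.9 kcal/mol in electronic energy between the minima at the two ends of the path at B3LYP-D3(BJ)/def2-SVP in the gas phase.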